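`CS[C:4](=[S:1])[O:6][CH2:5]/[CH:2]=[CH:8]/c1ccc(C#N)cc1`

The question is how high the barrier of this step is, and which number the word barrier stands for. The ring of atoms in which the bonds change runs through S1, C4, O6, C5, C2 and C8, in the reaction `CS[C:4](=[S:1])[O:6][CH2:5]/[CH:2]=[CH:8]/c1ccc(C#N)cc1>>CS[C:4]([S:1][C@H:8](c1ccc(C#N)cc1)[CH:2]=[CH2:5])=[O:6]`. Reading the two sides of the arrow, S1-C8 forms and O6-C5 breaks. C4-O6 rises to a double bond, and C5-C2 rises to a double bond. S1-C4 drops to a single bond, and C2-C8 drops to a single bond. As drawn, from left to right, this step is a [3,3] rearrangement of an O-allylic thiono compound to the S-allylic thiolo compound, drawn as one step. At the saddle point the six reacting atoms form a boat.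

What is open can be put as three questions. How high does the saddle point stand? What becomes of that height from one kind of energy to the next? From which minimum is it counted?

The level is ωB97M-V/def2-TZVP//B3LYP-D3(BJ)/def2-SVP in the gas phase, the energies are given in electronic energy and a barrier is counted from the reactant at its lowest located minimum, unless something else is named. The bare electronic energy gives a barrier that comes to 30.7 kcal/mol in electronic energy above the reactant at its lowest located minimum at ωB97M-V/def2-TZVP//B3LYP-D3(BJ)/def2-SVP in the gas phase. With zero-point energy included, the step has a barrier that comes to 29.0 kcal/mol in electronic energy with zero-point energy above the reactant at its lowest located minimum at ωB97M-V/def2-TZVP//B3LYP-D3(BJ)/def2-SVP in the gas phase. Enthalpy is the next kind, and for it the calculation finds a barrier that comes to 28.8 kcal/mol in enthalpy above the reactant at its lowest located minimum at ωB97M-V/def2-TZVP//B3LYP-D3(BJ)/def2-SVP in the gas phase. Turning to the level of the geometries, going from electronic energy to enthalpy at B3LYP-D3(BJ)/def2-SVP in the gas phase lowers the barrier, counted from the reactant at its lowest located minimum, by 1.9 kcal/mol.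

Free energy comes next, with a barrier that comes to 30.1 kcal/mol in free energy (harmonic, 1 atm) above the reactant at its lowest located minimum at ωB97M-V/def2-TZVP//B3LYP-D3(BJ)/def2-SVP in the gas phase. The treatment of the low modes enters here, and the step then shows a barrier that comes to 29.6 kcal/mol in free energy (low modes after Grimme, 1 atm) above the reactant at its lowest located minimum at ωB97M-V/def2-TZVP//B3LYP-D3(BJ)/def2-SVP in the gas phase. The standard state of a free energy for a dissolved species is the reference concentration at which that species is counted. On the concentration scale the saddle point carries a barrier that comes to 30.1 kcal/mol in free energy (harmonic, 1 M) above the reactant at its lowest located minimum at ωB97M-V/def2-TZVP//B3LYP-D3(BJ)/def2-SVP in the gas phase. Beside it stands a barrier that comes to 29.6 kcal/mol in free energy (low modes after Grimme, 1 M) above the reactant at its lowest located minimum at ωB97M-V/def2-TZVP//B3LYP-D3(BJ)/def2-SVP in the gas phase.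

From where else can the count start? The minimum at the reactant end of the path is a starting point of its own, and counted from there the step has a barrier that comes to 30.7 kcal/mol in electronic energy above the minimum at the reactant end of the path at ωB97M-V/def2-TZVP//B3LYP-D3(BJ)/def2-SVP in the gas phase.

Where does the step lead? It ends at the thiolo compound `C=C[C@H](SC(=O)SC)c1ccc(C#N)cc1`. The path has a -4.0 kcal/mol reaction energy in electronic energy between the minima at the two ends of the path at B3LYP-D3(BJ)/def2-SVP in the gas phase. It also has a -6.4 kcal/mol reaction energy in electronic energy between the minima at the two ends of the path at ωB97M-V/def2-TZVP//B3LYP-D3(BJ)/def2-SVP in the gas phase.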